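`CC[C:1]#[N+:2][CH2-:8].C/[N:7]=[CH:5]/CC(F)F`

What does putting an ethyl group on C1 in place of hydrogen do to this ring closure?

Start with what both reactions share. The partner is the same molecule in each, `C/[N:7]=[CH:5]/CC(F)F`, and it brings C5 and N7, joined by a double bond. The other reactant in each carries the same three-atom chain of C1, N2 and C8, with a formal positive charge on N2 and a formal negative charge on C8. The ethyl member is drawn as `CC[C:1]#[N+:2][CH2-:8].C/[N:7]=[CH:5]/CC(F)F>>CC[C:1]1=[N:2][CH2:8][N:7](C)[C@H:5]1CC(F)F`, and the hydrogen member as `[CH:1]#[N+:2][CH2-:8].C/[N:7]=[CH:5]/CC(F)F>>C[N:7]1[CH2:8][N:2]=[CH:1][C@H:5]1CC(F)F`. The bonds that form are the same in both: C1-C5 forms and C8-N7 forms, in the same step, and C5-N7 drops to a single bond while C1-N2 drops to a double bond. The ethyl member's product, `CCC1=NCN(C)[C@H]1CC(F)F`, holds a five-membered ring, and the hydrogen member's product, `CN1CN=C[C@H]1CC(F)F`, holds one as well.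

What differs is one group. C1 bears a hydrogen in one member and an ethyl group in the other. The change sits directly on an atom that gains a bond, and C8, which gains the other new bond, stands two atoms along the chain from it.

That leaves three open questions. How high is the barrier in each member? How long is each forming bond at the transition state? And how is charge spread over the reacting atoms there?

Take the barrier to begin with. For the energies, the level is ωB97M-V/def2-TZVP//B3LYP-D3(BJ)/def2-SVP in the gas phase and the energies are given in electronic energy, unless something else is named; a barrier is counted from the separated molecules. With the new group in place, from the hydrogen member to the ethyl member the barrier in electronic energy above the separated molecules at ωB97M-V/def2-TZVP//B3LYP-D3(BJ)/def2-SVP in the gas phase goes down by 1.9 kcal/mol, from 5.5 kcal/mol to 3.6 kcal/mol.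

Now look inside the transition states. The charges are IAO charges and the bond orders are of Wiberg's kind, in the IAO basis, at B3LYP-D3(BJ)/def2-SVP. The transition state is early in both members.

The ethyl group stands on C1. The bond to ask about next is C1-C5. How long is it in each structure? C1-C5 at the transition state of the hydrogen member, 2.31 Å, is longer than that bond at the transition state of the ethyl member, 2.21 Å.

C8-N7 closes at the other end of the chain. What does the calculation find there? C8-N7 at the transition state of the hydrogen member, 2.31 Å, is shorter than that bond at the transition state of the ethyl member, 2.47 Å. Comparing the two bonds within one structure, C1-C5 and C8-N7 are about equally far along at the transition state of the hydrogen member.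

Turn now to the charges, beginning with the atom that carries the group. The charge on C1 at the transition state of the hydrogen member, -0.14 e, is more negative than that at the transition state of the ethyl member, 0.06 e. At the other end of the chain, the charge on C8 at the transition state of the hydrogen member, -0.16 e, is more positive than that at the transition state of the ethyl member, -0.19 e. On the partner's side, the charge on C5 at the transition state of the hydrogen member, 0.02 e, and that at the transition state of the ethyl member, 0.00 e, are about the same, and the charge on N7 at the transition state of the hydrogen member, -0.32 e, is more positive than that at the transition state of the ethyl member, -0.36 e.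

Where does the step end? The reaction energy in electronic energy between the separate, relaxed molecules of the two sides at ωB97M-V/def2-TZVP//B3LYP-D3(BJ)/def2-SVP in the gas phase for the ethyl member, -69.3 kcal/mol, is lower than that for the hydrogen member, -66.3 kcal/mol.

The geometry calculations carry barriers of their own, and the barrier in electronic energy above the separated molecules at B3LYP-D3(BJ)/def2-SVP in the gas phase for the hydrogen member, 3.7 kcal/mol, is higher than that for the ethyl member, -0.4 kcal/mol.

Does the barrier go along with the C1-C5 distance at the transition state here?

In this pair the lower barrier in electronic energy above the separated molecules at ωB97M-V/def2-TZVP//B3LYP-D3(BJ)/def2-SVP in the gas phase goes with the shorter C1-C5 distance at the transition state.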